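In `[CH:4]#[N+:6][NH-:5].CC(=O)N(C)[C:9](C)=[CH2:7]>>CC(=O)N(C)[C@@:9]1(C)[NH:5][N:6]=[CH:4][CH2:7]1`, the bonds that have to be made are C4-C7 and N5-C9. As drawn, from left to right, this step is a 1,3-dipolar cycloaddition of a nitrile imine to an alkene. The nitrile imine `[CH:4]#[N+:6][NH-:5]` is a chain of three heavy atoms: C4, which bears one hydrogen, then N6 in the middle with a formal positive charge, then N5 at the other end with one hydrogen and a formal negative charge. The alkene `[CH2:7]=[C:9](C)N(C)C(C)=O` has a methylene end, C7, and a substituted end, C9. C9 carries a methyl group and an amide nitrogen, and that nitrogen in turn bears a methyl group and an acetyl group. The new C4-C7 bond joins the carbon end of the nitrile imine to the methylene end of the alkene, and the new N5-C9 bond joins its nitrogen end to the substituted end. Nothing has to break outright: C7-C9 drops to a single bond, and C4-N6, a triple bond in the reactant as drawn, is a double bond in the product. The product `CC(=O)N(C)[C@:9]1(C)[CH2:7][CH:4]=[N:6][NH:5]1` is a neutral five-membered ring of C9, N5, N6, C4 and C7, with no formal charge on N5 or N6. C9 is now a ring carbon with four different neighbours: N5, C7, the methyl group and the amide nitrogen, and the product is drawn as one stereoisomer at that centre. Each reaction energy is taken between the separate, relaxed molecules of the two sides; all energies are electronic energies in the gas phase; the geometries come from B3LYP-D3(BJ)/def2-SVP and stay the same at both levels. The reaction energy of this step is -62.7 kcal/mol at B3LYP-D3(BJ)/def2-SVP, -68.4 kcal/mol at ωB97M-V/def2-TZVP; the shift is -5.7 kcal/mol. For this class (323 counted steps), the same change of level shifts the reaction energy by -5.1 kcal/mol in the median, by -6.4 kcal/mol to -2.9 kcal/mol in eight of ten; this step is among those counted and lies inside that span. With a further step of this class in hand, the estimate of the reaction energy at ωB97M-V/def2-TZVP is the value at B3LYP-D3(BJ)/def2-SVP less 5.1 kcal/mol, give or take 2.2 kcal/mol, as far as that span reaches from the median; the margin is on the shift between the two levels alone, not on how accurate either level is. This step by the rule: -62.7 kcal/mol less 5.1 kcal/mol comes to -67.8 kcal/mol, against -68.4 kcal/mol at ωB97M-V/def2-TZVP; the two values lie 0.6 kcal/mol apart, inside the margin.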